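`[Ru:1]<-1(<-[CH:4](=[CH2:2]1)C[C@H](C[C@H]1C(=CC[C@H]2C(C)(CCC[C@@]21C)C)C)O)([Cl])(=[CH:3]C)([Cl])<-[C]1N(c2c(cc(cc2C)C)C)CCN1c1c(C)cc(cc1C)C`

A terminal alkene, C4-C2, is held side-on on Ru1. C2 is an unsubstituted methylene carbon, and C4 carries a chain that runs through a methylene group to a carbon with a hydroxyl group, then through a second methylene group to a terpenoid unit of two fused carbocycles. One of these rings holds an alkene with a methyl group, the other holds a carbon with two methyl groups, and a further methyl group sits at the ring fusion.

The step is drawn here: `[Ru:1]<-1(<-[CH:4](=[CH2:2]1)C[C@H](C[C@H]1C(=CC[C@H]2C(C)(CCC[C@@]21C)C)C)O)([Cl])(=[CH:3]C)([Cl])<-[C]1N(c2c(cc(cc2C)C)C)CCN1c1c(C)cc(cc1C)C>>[Ru:1]1([Cl])(<-[C]2N(CCN2c2c(C)cc(C)cc2C)c2c(C)cc(cc2C)C)([C@@H:4](C[C@H](C[C@H]2C(C)=CC[C@@H]3[C@@]2(CCCC3(C)C)C)O)[CH2:2][C@H:3]1C)[Cl]`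

At the start Ru1 holds a dimesityl imidazolidinylidene carbene and two chloride ligands. A double bond joins Ru1 to C3, which bears a methyl group. What happens here is a cycloaddition of a bound alkene to a ruthenium-carbon double bond. As drawn, C3-C2 forms; the side-on hold of the alkene gives way to a bond from C4 to Ru1. This is one step of the cycle, from a complex taken as formed. All three points were computed with paired spins, as a singlet. Both geometries and energies stem from a neural network potential, OrbMol v2; OrbMol v2 imitates ωB97M-V/def2-TZVPD, and a small network trained at that level on similar steps corrected both geometries and energies. In the drawn product, Ru1, C3, C2 and C4 form a ring, with the methyl group on C3 and the chain on C4, while the carbene and both chlorides stay on Ru1.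

The forecaster had the drawing, the kind of step, the method and a note on the starting form, but no number. The forecaster took the saturated carbene for a strong donor that would support a metallacycle-like geometry, which pointed to easy ring closure. The step looked like one concerted, almost symmetric rearrangement of an alkene already on the metal, with little reorganisation beyond rotation and a pinching of the carbon framework. Joining C3 to C2 seemed the favourable regiochemistry, as C2 was unhindered and would become the beta position. The substituents on both alpha carbons, however, were thought to press against the mesityl rings and the chlorides, which would lift the barrier somewhat above that of an ethylene case and erode the exothermicity. The new ring added strain, yet a carbon-carbon sigma bond replaced a pi bond and the metal-carbon bonds stayed strong, which left the step slightly downhill and almost thermoneutral. A low barrier and a near-neutral energy suggested a roughly central saddle point, with the forming bond still long.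

Barriers are counted from the starting minimum, in gas-phase electronic energy. The step crosses a 2.3 kcal/mol barrier. The path started from a single starting conformer. On the barrier the forecaster named 6.5 kcal/mol, which is 4.2 kcal/mol too high. The second minimum sits 2.7 kcal/mol below the first. From there the path faces an activation barrier of 5.0 kcal/mol for the way back. The guess for end minus start, -2.0 kcal/mol, lay 0.7 kcal/mol too high. The electronic energies hold no zero-point energy. In one direction, forward or back, the barrier lies near the method's error.

C3-C2 passes from 2.09 Å in the transition structure to 1.59 Å in the second minimum. On C3-C2 in the transition structure the forecaster gave 2.15 Å, which is 0.06 Å too long. C4-C2 comes to 1.42 Å at the transition state, against 1.36 Å in the first minimum and 1.58 Å in the second minimum. Ru1-C4 runs from 2.11 Å at the saddle point to 1.95 Å in the second minimum. Ru1-C3 passes from 1.82 Å in the first minimum to 1.85 Å at the saddle point and to 1.95 Å in the second minimum. The angle C3-Ru1-C4 runs from 109° in the first minimum to 96° at the transition state and to 88° in the second minimum. It is not drawn, but at the end C2 is in contact with Ru1; at the saddle point Ru1-C2 is 2.26 Å, in the second minimum 2.20 Å.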